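Start with what you can read off the drawing. In `O=c1o[cH:8][cH:7][cH:5][c:6]1F`, C6 carries the fluorine and stands next to the carbonyl carbon, while C8 stands next to the ring oxygen. In `COB(OC)[C:9]#[CH:1]`, C9 carries the boron with its two methoxy groups, and C1 carries a hydrogen. Here is the whole step: `O=c1o[cH:8][cH:7][cH:5][c:6]1F.COB(OC)[C:9]#[CH:1]>>COB(OC)[C:9]1=[CH:1][C@@H:8]2OC(=O)[C@@:6]1(F)[CH:5]=[CH:7]2`.

As drawn, from left to right, this step is a Diels-Alder reaction of a 2-pyrone with an alkyne.

What changes? Two bonds form: C6-C9 and C8-C1. C6-C5 and C7-C8 each drop to a single bond, C9-C1 drops from a triple to a double bond, and C5-C7 rises to a double bond. You can also see that the ring oxygen and the carbonyl carbon end up as a bridge between C8 and C6.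

How hard should this be? From these structures, one would expect the ring to pay for the delocalisation it gives up. The forecaster reasoned that this loss should be the main brake on the step. The forecaster expected the fluorine on C6 to raise the barrier further. And the energy of reaction? The forecaster reasoned that swapping two pi bonds for two sigma bonds should pay well for an alkyne. It expected the lost delocalisation and the bridged lactone to claw back a large share of that gain. The forecaster concluded that the net step should still be clearly downhill.

Now for the numbers. Note first that the level is ωB97M-V/def2-TZVP//B3LYP-D3(BJ)/def2-SVP in the gas phase and the energies are given in electronic energy, unless something else is named; a barrier is counted from the separated molecules. How high is the saddle point? The calculation gives a barrier in electronic energy above the separated molecules at ωB97M-V/def2-TZVP//B3LYP-D3(BJ)/def2-SVP in the gas phase that comes to 18.2 kcal/mol. The blind forecast of 27.0 kcal/mol for the barrier in electronic energy above the separated molecules at ωB97M-V/def2-TZVP//B3LYP-D3(BJ)/def2-SVP in the gas phase lies 8.8 kcal/mol over the calculated value.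

What happens when you go beyond the bare electronic energy? With zero-point motion included, you have a barrier in electronic energy with zero-point energy above the separated molecules at ωB97M-V/def2-TZVP//B3LYP-D3(BJ)/def2-SVP in the gas phase that comes to 19.0 kcal/mol. Next on the ladder stands a barrier in enthalpy above the separated molecules at ωB97M-V/def2-TZVP//B3LYP-D3(BJ)/def2-SVP in the gas phase that comes to 18.5 kcal/mol.

The next rung is the quantity that enters the rate constant of a step: what it costs to reach the saddle point from the starting molecules at a given temperature and pressure. Here you find a barrier in free energy (harmonic, 1 atm) above the separated molecules at ωB97M-V/def2-TZVP//B3LYP-D3(BJ)/def2-SVP in the gas phase that comes to 32.5 kcal/mol. Treat the low modes differently and you have a barrier in free energy (low modes after Grimme, 1 atm) above the separated molecules at ωB97M-V/def2-TZVP//B3LYP-D3(BJ)/def2-SVP in the gas phase that comes to 33.2 kcal/mol. Change the standard state and the computed value is a barrier in free energy (harmonic, 1 M) above the separated molecules at ωB97M-V/def2-TZVP//B3LYP-D3(BJ)/def2-SVP in the gas phase that comes to 30.6 kcal/mol. Make both changes and you arrive at a barrier in free energy (low modes after Grimme, 1 M) above the separated molecules at ωB97M-V/def2-TZVP//B3LYP-D3(BJ)/def2-SVP in the gas phase that comes to 31.3 kcal/mol.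

Where does the step lead? The path ends on a -29.6 kcal/mol reaction energy in electronic energy between the minima at the two ends of the path at ωB97M-V/def2-TZVP//B3LYP-D3(BJ)/def2-SVP in the gas phase. You also have a -25.1 kcal/mol reaction energy in electronic energy between the minima at the two ends of the path at B3LYP-D3(BJ)/def2-SVP in the gas phase. The calculation adds a -36.8 kcal/mol reaction energy in electronic energy between the separate, relaxed molecules of the two sides at ωB97M-V/def2-TZVP//B3LYP-D3(BJ)/def2-SVP in the gas phase. The blind forecast of -20.0 kcal/mol for the reaction energy in electronic energy between the separate, relaxed molecules of the two sides at ωB97M-V/def2-TZVP//B3LYP-D3(BJ)/def2-SVP in the gas phase lies 16.8 kcal/mol over the calculated value.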